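`O[C:6]([C@H:3]1[CH2:8][CH2:2][CH2:1][N:5]([CH2:7]1)[CH2:4]CC#Cc1ccccc1-c1ccccc1)=O`

On ring carbon C3 sits a carboxylic acid, its carbon labelled C6, with a carbonyl oxygen and a hydroxyl group. On the ring nitrogen N5 sits C4, the head of a chain that passes through another methylene to a carbon-carbon triple bond and ends on a phenyl ring, which carries another phenyl ring at the neighbouring position. Here is the whole molecule on the board: `O[C:6]([C@H:3]1[CH2:8][CH2:2][CH2:1][N:5]([CH2:7]1)[CH2:4]CC#Cc1ccccc1-c1ccccc1)=O`. No bond forms or breaks: this is a piperidine ring leaving its chair. We follow the ring C3-C7-N5-C1-C2-C8, and we note that C7 is the only methylene standing between the acid-bearing carbon and the nitrogen, while C1, C2 and C8 form the far arc. The source of both energies and geometries is a neural network potential, OrbMol v2. The acid and the chain stay attached throughout, and the aromatic end of the chain lies outside the moving ring. The drawing fixes the configuration at C3 and leaves the rest open, and we put that as questions. Do C6 and C4 point axial or equatorial in our starting chair? Is that chair the lower of the pair? Where does the ring go when it leaves? Does the nitrogen change its shape along the way, and how far does the pucker travel? What does the trip cost? C6 on C3 is equatorial and C4 on N5 is axial in the starting chair. The path starts from this chair, which need not be the lower one. The two minima are a chair and a twist-boat. Next we read the atoms along the path. In the chair the sum of the three bond angles at N5 is about 340°, at the saddle point 337°, in the twist-boat about 340°. The total pucker of the ring goes from 0.56 Å in the chair to 0.54 Å at the transition state and to 0.75 Å in the twist-boat. The potential stands in for ωB97M-V/def2-TZVPD. With the shapes on the board, we turn to the energy column. Values are gas-phase electronic energy, measured from the first minimum. The ring makes a climb of 8.5 kcal/mol to the saddle point. A single initial conformer lies behind the barrier. The end lies 5.3 kcal/mol above the start, and the twist-boat faces 3.2 kcal/mol for the reverse step. Other ways out of this chair, and the other chair, were not computed.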